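Take the structures as drawn, `c1coc(/[CH:2]=[CH:1]/[O:9][CH2:5][CH:6]=[CH2:3])c1>>c1coc([C@@H:2]([CH2:3][CH:6]=[CH2:5])[CH:1]=[O:9])c1`, and start with the groups on the reacting atoms. What sits on C2? You find one hydrogen and a furan ring, joined through the ring carbon next to the furan oxygen. That ring has five atoms, and you can see that it comes through from left to right untouched. What sits next door? C1 is doubly bonded to C2 and carries one hydrogen and O9. From O9 the chain runs on through C5, a methylene group, to C6, which bears one hydrogen, and C6 is doubly bonded to C3, a methylene end. So you are looking at an allyl vinyl ether with the furan ring on the vinyl end.

Now compare the two sides. Which bond is lost? O9-C5 breaks. Which one is new? C2-C3 forms, and it joins the carbon bearing the furan ring to the methylene end of the allyl group. What happens to the rest? C1-O9 rises to a double bond and C2-C1 drops to a single bond, so the vinyl ether end turns into an aldehyde. C5-C6 rises to a double bond and C6-C3 drops to a single bond, so the allyl group is now held through C3, and C5 is the methylene end. You have a Claisen rearrangement. In the product, C2 holds the furan ring, the aldehyde carbon C1, the allyl group and one hydrogen: four different groups, so C2 is a stereocentre. At the saddle point, C2, C1, O9, C5, C6 and C3 form a ring of six atoms, and its shape is a boat.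

How high is the pass over that boat?

Each number in a solvent rests on single points at the gas-phase geometries, in electronic energy at B3LYP-D3(BJ)/def2-SVP, and is set against the gas phase; the barrier is counted from the minimum at the reactant end of the path; up to 0.5 kcal/mol counts as about the same. This Claisen step carries a barrier of 29.6 kcal/mol in the gas phase. Acetonitrile lowers the barrier by 1.3 kcal/mol in the conductor-like model and lowers it by 0.9 kcal/mol in SMD. Toluene lowers the barrier by 0.7 kcal/mol in the conductor-like model and lowers it by 0.6 kcal/mol in SMD. Acetonitrile leaves the barrier 0.6 kcal/mol below where toluene leaves it, both in the conductor-like model. The charges are IAO charges. The labelled atoms are, as drawn, the two vinyl carbons C2 and C1, the ether oxygen O9 and the three allyl carbons C5, C6 and C3; at them C2-C3 forms, O9-C5 breaks, C1-O9 and C5-C6 rise to double bonds, and C2-C1 and C6-C3 drop to single bonds. The labelled atoms bear 0.21 e more charge, whatever its sign, at the transition state than at the reactant end of the path. In every 100 steps computed alike whose labelled atoms bear over 0.10 e more charge, signs aside, at the transition state, acetonitrile in the conductor-like model lowers the barrier in 64, raises it in 16 and leaves it about the same in 20: this step belongs to the 64 with the lower barrier; in SMD acetonitrile lowers this step's barrier.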